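The ring in which the bonds change is the one that the saddle point of `C/[N:9]=[C:3](/C)[C:6](C)=[C:7](N)N>>C[N:9]1[C:7](N)(N)[C:6](C)=[C:3]1C` holds: four atoms, N9, C3, C6 and C7.

What do the structures say must happen in it? The open chain carries a methyl group on N9, one on C3 and one on C6, and two amino groups on C7. N9 reaches C7, and C7-N9 is the new bond. C7-C6 drops to a single bond, C3-C6 rises to a double bond and C3-N9 drops to a single bond. The product is a four-membered ring of the same atoms, with both amino groups on C7.

Where do the geometries come from? The saddle point and the minima on both sides were optimised at B3LYP-D3(BJ)/def2-SVP, and every other level in this text is a single point on those geometries.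

How high does the saddle point stand above the open chain? Energies are given in electronic energy at B3LYP-D3(BJ)/def2-SVP in the gas phase, unless something else is named, and a barrier is counted from the minimum at the reactant end of the path. The calculation finds a 43.1 kcal/mol barrier in electronic energy above the minimum at the reactant end of the path at B3LYP-D3(BJ)/def2-SVP in the gas phase.

And how far does the product lie from the open chain in energy? The step comes with a 19.5 kcal/mol reaction energy in electronic energy between the minima at the two ends of the path at B3LYP-D3(BJ)/def2-SVP in the gas phase.

Three other levels remain, and the first of them has the basis set of the geometries' own level. What barrier does B3LYP/def2-SVP give for these structures? On those geometries the calculation yields a 43.0 kcal/mol barrier in electronic energy above the minimum at the reactant end of the path at B3LYP/def2-SVP//B3LYP-D3(BJ)/def2-SVP in the gas phase. For the two ends of the step it yields an 18.5 kcal/mol reaction energy in electronic energy between the minima at the two ends of the path at B3LYP/def2-SVP//B3LYP-D3(BJ)/def2-SVP in the gas phase. As for the shift, in electronic energy in the gas phase, the change from B3LYP-D3(BJ)/def2-SVP to B3LYP/def2-SVP//B3LYP-D3(BJ)/def2-SVP moves the barrier, counted from the minimum at the reactant end of the path, by 0.1 kcal/mol, which counts as about the same.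

Two levels remain, and they share a basis set that neither of the earlier two uses. What does M06-2X/def2-TZVP give for the barrier? Here the saddle point comes out with a 48.1 kcal/mol barrier in electronic energy above the minimum at the reactant end of the path at M06-2X/def2-TZVP//B3LYP-D3(BJ)/def2-SVP in the gas phase. The two minima stand apart by an 18.1 kcal/mol reaction energy in electronic energy between the minima at the two ends of the path at M06-2X/def2-TZVP//B3LYP-D3(BJ)/def2-SVP in the gas phase. The shift reads off directly: in electronic energy in the gas phase, the change from B3LYP-D3(BJ)/def2-SVP to M06-2X/def2-TZVP//B3LYP-D3(BJ)/def2-SVP raises the barrier, counted from the minimum at the reactant end of the path, by 5.0 kcal/mol.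

What, then, does ωB97M-V/def2-TZVP give for the same structures? On the same geometries the calculation yields a 45.6 kcal/mol barrier in electronic energy above the minimum at the reactant end of the path at ωB97M-V/def2-TZVP//B3LYP-D3(BJ)/def2-SVP in the gas phase. The step from the open chain to the four-membered ring carries a 16.3 kcal/mol reaction energy in electronic energy between the minima at the two ends of the path at ωB97M-V/def2-TZVP//B3LYP-D3(BJ)/def2-SVP in the gas phase. On the barrier, in electronic energy in the gas phase, the change from B3LYP-D3(BJ)/def2-SVP to ωB97M-V/def2-TZVP//B3LYP-D3(BJ)/def2-SVP raises the barrier, counted from the minimum at the reactant end of the path, by 2.5 kcal/mol.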